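Picture what the forecaster had on the desk: the two drawn structures, the bonds that change, and the question. It had no geometry, no energy, no charge. You can read the same drawings now. The reactant is `N[c:1]1[n:8][n:6][nH][c:4]1O`, a five-membered ring with an amino group on C1 and a hydroxyl group on C4. The product is `N[C:1]1=[N:8][N:6]2N[C:4]21O`. What happens between them? C4-N6 forms across the ring, and no bond is marked as breaking. C4 and N6 are both joined to the ring nitrogen that carries hydrogen, so the new bond closes a three-membered ring, and that ring shares an edge with a four-membered ring made of C1, N8, N6 and C4.

How did the forecaster get from there to its guesses? The forecaster reasoned that the delocalised ring would be given up while two small fused rings are built in its place. It thought that the amino and hydroxyl groups could offer no help to the developing bond. On the look of the saddle point, it expected a structure close to the product, with the new bond stretched somewhat beyond its final length. The forecaster concluded that the barrier should be the kind that goes with giving up such a ring to build two small fused ones.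

Now to the calculation, beginning with geometry. How long is the new bond at the top of the path? The optimised saddle point has C4-N6 measuring 1.91 Å at the transition state, against C4-N6 measuring 1.45 Å at the product end of the path. On that distance, the blind forecast of 1.78 Å for C4-N6 at the transition state came out 0.13 Å too short, which counts as a hit.

Next you want to know how much bonding stands in that contact. A word on definitions: charges are IAO charges and bond orders are Wiberg bond orders in the IAO basis, at B3LYP-D3(BJ)/def2-SVP. The analysis finds a bond order of 0.42 for C4-N6 at the transition state, and C4-N6 has made 37% of its change in bond order. Around the ring, the same structure shows a bond order of 0.92 for C4-C1, a bond order of 1.72 for C1-N8 and a bond order of 1.13 for N6-N8. What about the two atoms that meet? For the carbon you find a charge of 0.25 e on C4 at the reactant end of the path and then a charge of 0.40 e on C4 at the transition state. For the nitrogen there is a charge of -0.13 e on N6 at the reactant end of the path and a charge of -0.30 e on N6 at the transition state. As for the course of the path, the path runs in one stage. The blind forecast that the transition state would be late does not hold: the saddle point is early.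

That leaves the energies, and you need the convention before any of them: the level is ωB97M-V/def2-TZVP//B3LYP-D3(BJ)/def2-SVP in the gas phase and the energies are given in electronic energy, unless something else is named; a barrier is counted from the minimum at the reactant end of the path. Between the ends, the calculation gives a 63.7 kcal/mol reaction energy in electronic energy between the minima at the two ends of the path at ωB97M-V/def2-TZVP//B3LYP-D3(BJ)/def2-SVP in the gas phase. How high is the top? The climb comes out as a barrier in electronic energy above the minimum at the reactant end of the path at ωB97M-V/def2-TZVP//B3LYP-D3(BJ)/def2-SVP in the gas phase that comes to 94.1 kcal/mol. Concerning that height, the blind forecast of 68.0 kcal/mol for the barrier in electronic energy above the minimum at the reactant end of the path at ωB97M-V/def2-TZVP//B3LYP-D3(BJ)/def2-SVP in the gas phase came out 26.1 kcal/mol too low.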